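`COC/[CH:2]=[CH:3]/[CH:6]=[CH:8]\[CH:7]=[CH2:5]`

Ask yourself which bonds have to be made and which broken among C2, C3, C5, C6, C7 and C8 in this reaction: `COC/[CH:2]=[CH:3]/[CH:6]=[CH:8]\[CH:7]=[CH2:5]>>COC[C@@H:2]1[CH2:5][CH:7]=[CH:8][CH:6]=[CH:3]1`. As drawn, from left to right, this step is a 6 pi electrocyclic ring closure.

What is the starting molecule? It is an open chain with three conjugated double bonds, C3-C2, C8-C6 and C5-C7, joined by the single bonds C6-C3 and C7-C8. Follow the six carbons along the chain and you read C2, C3, C6, C8, C7, C5. As drawn, C3-C2 is trans and C8-C6 is cis.

What sits at the two ends of that chain? C5 is a bare methylene end, with two hydrogens and nothing else. C2 carries one hydrogen and a methoxymethyl group: a methylene, then an ether oxygen, then a methyl. C3, C6, C7 and C8 each carry one hydrogen.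

Which bond has to be made? C5-C2 forms, and this new bond joins the two ends of the chain. Which bond has to be broken outright? None. The other changes are changes of bond order along the chain. C5-C7 drops to a single bond, C8-C6 drops to a single bond, and C3-C2 drops to a single bond. C7-C8 rises to a double bond, and C6-C3 rises to a double bond.

What do you hold once the ring is closed? You hold a six-membered carbon ring, a cyclohexadiene. C5 is now a ring methylene. C2 is now a ring carbon bearing one hydrogen and the methoxymethyl group, and it is drawn as a stereocentre.

On geometries from B3LYP-D3(BJ)/def2-SVP throughout: electronic energies in the gas phase, with barriers from the reactant at its lowest located minimum. This step's barrier is 30.0 kcal/mol at M06-2X/def2-TZVP and 29.8 kcal/mol at ωB97M-V/def2-TZVP: it moves by -0.2 kcal/mol. Of its class 171 steps are computed alike: for them that move has a median of -0.4 kcal/mol, and eight of ten lie between -1.0 kcal/mol and +0.2 kcal/mol: this step lies inside that span. The class's median move, -0.4 kcal/mol, is small: what counts on a next step of this class computed alike is the allowance: the barrier at M06-2X/def2-TZVP with the median added came within 0.6 kcal/mol of the barrier at ωB97M-V/def2-TZVP in eight of ten or more of these steps. Held against this step: the sum, 29.6 kcal/mol, lies 0.2 kcal/mol from the barrier at ωB97M-V/def2-TZVP, 29.8 kcal/mol: inside the allowance.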